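I start with the two partners and what sits on the atoms that matter. The azide `C=CC[N:5]=[N+:4]=[N-:3]` has three nitrogens in a row. N5 carries the allyl chain. N4 in the middle bears the formal plus charge, and N3 at the open end bears the formal minus charge, with nothing else attached. The alkyne `C1COC([C:6]#[CH:2])O1` has its triple bond between C6 and C2. C2 carries a hydrogen. C6 carries a carbon of a saturated ring. I count that ring: five atoms, two oxygens and three carbons, and the carbon that links it to the alkyne stands between both oxygens. The terminal double bond of the allyl chain stands unchanged on both sides of the arrow.

Now the whole step: `C=CC[N:5]=[N+:4]=[N-:3].C1COC([C:6]#[CH:2])O1>>C=CC[n:5]1[n:4][n:3][cH:2][c:6]1C1OCCO1`. As drawn, from left to right, this step is a 1,3-dipolar cycloaddition of an azide to an alkyne. I read the labels across the arrow. N5 ends up bonded to C6. N3 ends up bonded to C2. Two bonds form, N5-C6 and N3-C2. The product keeps the allyl chain on N5 and the oxygen ring on C6, and C2 keeps its hydrogen. The new ring has five atoms, three nitrogens and two carbons.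

The drawing leaves me with a height and a place on the path to find. I go along it point by point, and I fix the terms for that now. Unless the sentence names something else, read every energy as electronic energy at B3LYP-D3(BJ)/def2-SVP in the gas phase and every barrier as measured from the complex of the two partners. Charges are IAO charges and bond orders are Wiberg bond orders in the IAO basis.

I look at N5-C6 and N3-C2. Once 24% of the stretch of the path in which the bonds change lies behind, the electronic energy at B3LYP-D3(BJ)/def2-SVP in the gas phase has come to 16.5 kcal/mol above the complex of the two partners; N5-C6 measures 2.26 Å (bond order 0.20), N3-C2 measures 2.25 Å (0.23).

Where does the transition state lie? The transition state comes at 30% of the stretch of the path in which the bonds change.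

How high does it stand? The calculation gives a 16.9 kcal/mol barrier above the complex of the two partners, in electronic energy at B3LYP-D3(BJ)/def2-SVP in the gas phase. Beside it I set a 20.2 kcal/mol barrier above the complex of the two partners, in electronic energy at ωB97M-V/def2-TZVP//B3LYP-D3(BJ)/def2-SVP in the gas phase.

How far have the forming bonds got there? The two forming bonds have made 21% of their change in bond order at the transition state, on average: by that measure (under 40% early, over 60% late) it is early; where it lies on the way, in per cent of the stretch, is another measure. The path has a single stage.

I turn back to N5-C6 and N3-C2 in the new ring. Once 97% of the stretch of the path in which the bonds change lies behind, the electronic energy at B3LYP-D3(BJ)/def2-SVP in the gas phase has come to 54.8 kcal/mol below the complex of the two partners; N5-C6 measures 1.48 Å (bond order 1.15), N3-C2 measures 1.40 Å (1.27). The path goes on beyond the point at 97% of that stretch: the energy there is still 17.6 kcal/mol above the minimum at the product end of the path. For the whole step I note a reaction energy of -72.4 kcal/mol between the minima at the two ends of the path, in electronic energy at B3LYP-D3(BJ)/def2-SVP in the gas phase.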